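`C/[N:5]=[N+:9](\C)[N-:4]C.C[C:6]#[CH:2]>>C[N:5]1[N:9](C)[N:4](C)[C:6](C)=[CH:2]1`

`C/[N:5]=[N+:9](\C)[N-:4]C(=O)C(F)(F)F.C[C:6]#[CH:2]>>C[N:5]1[N:9](C)[N:4](C(=O)C(F)(F)F)[C:6](C)=[CH:2]1`

The two reactions shown share their class: either one, taken from left to right as drawn, is a 1,3-dipolar cycloaddition of an azimine to an alkyne.

One group separates the two drawings: the methyl group on N4 of the methyl member is a trifluoroacetyl group in the trifluoroacetyl member. On the left-hand side of each reaction stand two molecules. One is an open chain of three nitrogens, N5, N9 and N4, with a methyl group on N5 and another on N9; N5-N9 is drawn as a double bond, N9 carries the positive charge and N4 the negative one. The other is propyne, with a hydrogen on its end carbon C2, a methyl group on C6, and C2-C6 as the triple bond. On the right-hand side of each reaction stands one molecule, a ring of five atoms running N5, N9, N4, C6, C2, with no formal charges. The right-hand side has two new bonds, N5-C2 and N4-C6. N5-N9 drops to a single bond, and C2-C6 drops to a double bond. The changed group stands directly on N4, an atom that takes part in a new bond: on the left on the negatively charged end of the chain, on the right on the ring nitrogen bonded to C6. In the trifluoroacetyl member a carbonyl carbon is the atom bonded to N4, and the carbon bearing the three fluorines stands next to that carbonyl carbon.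

Gas phase and electronic energy are common to the four reaction energies; lower means more negative or less positive, and a lower member is named only where the two differ by more than 1.0 kcal/mol; the structures of reactants and products were optimised once, at B3LYP-D3(BJ)/def2-SVP, and both levels use them; for both members the reaction energy is taken between the separate, relaxed molecules of the two sides, right-hand side less left-hand side.

Taken at B3LYP/def2-SVP, the reaction energy is -45.6 kcal/mol in the methyl member's case and -56.6 kcal/mol in the trifluoroacetyl member's; the difference comes to 11.0 kcal/mol, and the lower value belongs to the trifluoroacetyl member.

At B3LYP-D3(BJ)/def2-SVP the methyl member shows a reaction energy of -52.5 kcal/mol, the trifluoroacetyl member one of -64.5 kcal/mol; the two differ by 12.0 kcal/mol, with the trifluoroacetyl member the lower.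

The difference, the trifluoroacetyl member's reaction energy less the methyl member's, is itself a reaction energy: that of a formal exchange, the trifluoroacetyl member's reaction run forwards and the methyl member's run backwards.

On going from B3LYP/def2-SVP to B3LYP-D3(BJ)/def2-SVP the reaction energy of the methyl member shifts by -6.9 kcal/mol, the one of the trifluoroacetyl member by -7.9 kcal/mol; the difference between the two changes by 1.0 kcal/mol, from -11.0 kcal/mol to -12.0 kcal/mol.

The count for this class covers 570 pairs built from 377 reactions: the median shift of a reaction energy is 8.0 kcal/mol in size, the median change of a difference 0.4 kcal/mol; eight in ten differences change by 0.9 kcal/mol or less; of 460 pairs with a lower member at B3LYP/def2-SVP, that member is still the lower at B3LYP-D3(BJ)/def2-SVP in 424, the other one in none, and the call is too close in 36; this pair is part of that count.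

In the case of one more pair from this class, take the difference at B3LYP-D3(BJ)/def2-SVP to be its value at B3LYP/def2-SVP: within 0.9 kcal/mol of that value eight times out of ten; the ranking is kept in 424 of 460 ranked pairs; one reaction energy alone shifts by 8.0 kcal/mol in the median, at least double the 0.4 kcal/mol of a difference; the 0.9 kcal/mol reflects how the differences scatter, not how accurate either level is.

Held against that rule, this pair's difference changes by 1.0 kcal/mol, outside the rule's 0.9 kcal/mol; and the trifluoroacetyl member keeps the lower reaction energy from B3LYP/def2-SVP to B3LYP-D3(BJ)/def2-SVP.

How often such an estimate holds was counted on some computed cases of the class; for further cases it may hold less often.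

With the geometries unchanged, a better level, ωB97M-V/def2-TZVP, gives reaction energies of -52.5 kcal/mol for the methyl member and -61.5 kcal/mol for the trifluoroacetyl member.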